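`O=c1o[cH:1][cH:2][cH:3][c:7]1C(F)(F)F.FC(F)(F)[C:6]#[CH:8]>>O=C1O[C@H:1]2[CH:2]=[CH:3][C@:7]1(C(F)(F)F)[CH:8]=[C:6]2C(F)(F)F`

`CO[c:7]1c(=O)o[cH:1][cH:2][cH:3]1.FC(F)(F)[C:6]#[CH:8]>>CO[C@@:7]12C(=O)O[C@@H:1]([CH:2]=[CH:3]1)[C:6](C(F)(F)F)=[CH:8]2`

Taken from left to right as drawn, each of the two reactions is a Diels-Alder reaction of a 2-pyrone with an alkyne.

The single change between the two reactions lies on C7: the trifluoromethyl member carries a trifluoromethyl group there, the methoxy member a methoxy group. Two molecules stand on the left-hand side of each reaction. One is the pyrone, a six-membered ring of the ring oxygen, the carbonyl carbon and the carbons C1, C2, C3 and C7, with the ring oxygen bonded to C1 and the carbonyl carbon bonded to C7. The other is the alkyne, the same in both members, with a trifluoromethyl group on C6 and a hydrogen on C8. One bicyclic molecule stands on the right-hand side, and each of its rings is six-membered. Two bonds form, alike in both members: C7-C8 and C1-C6. No pair of bonded atoms is parted. C7-C3 drops to a single bond, and so does C2-C1. C3-C2 rises to a double bond. C8-C6 is a triple bond on the left-hand side and a double bond on the right-hand side. On both sides the changed group is bonded to C7, an atom whose bonds change: on the left-hand side C7 is a ring atom bonded to C3 and the carbonyl carbon, and on the right-hand side it also bears C8.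

Either member's reaction energy is a difference between the separate, relaxed molecules of the two sides: right-hand side less left-hand side; the reaction energies compared are electronic ones, for the gas phase; a difference of 1.0 kcal/mol or less is too close to call; above that, the lower reaction energy is the more negative or less positive one; the same structures, those optimised at B3LYP-D3(BJ)/def2-SVP, are used at both levels.

For the reaction energy at B3LYP/def2-SVP the calculation returns -35.3 kcal/mol for the trifluoromethyl member and -32.6 kcal/mol for the methoxy member: a difference of 2.7 kcal/mol, and the trifluoromethyl member lies lower.

The trifluoromethyl member has a reaction energy of -43.9 kcal/mol at B3LYP-D3(BJ)/def2-SVP, the methoxy member one of -41.0 kcal/mol; the trifluoromethyl member's reaction energy is the lower of the two, by 2.9 kcal/mol.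

The methoxy member's reaction energy less the trifluoromethyl member's equals the energy of an exchange on paper, in which the methoxy member's reaction runs forwards and the trifluoromethyl member's backwards.

Between B3LYP/def2-SVP and B3LYP-D3(BJ)/def2-SVP the shifts in reaction energy are -8.6 kcal/mol for the trifluoromethyl member, -8.4 kcal/mol for the methoxy member: the difference goes from +2.7 kcal/mol to +2.9 kcal/mol, a change of 0.2 kcal/mol.

Within the class (550 counted pairs from 320 reactions), 1.2 kcal/mol is the median size of a difference's change, 8.9 kcal/mol that of a reaction energy's shift; in eight pairs out of ten the change is 2.3 kcal/mol or less; 433 pairs can be ranked at B3LYP/def2-SVP, and at B3LYP-D3(BJ)/def2-SVP the ranking is unchanged in 377, reversed in 4 and lost, as too close, in 52; this pair is one of the pairs counted for the class.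

For a pair of the class that was not counted, carry the difference at B3LYP/def2-SVP over unchanged; eight times out of ten the difference at B3LYP-D3(BJ)/def2-SVP lies within 2.3 kcal/mol of that; of the 433 ranked pairs the ranking survives in 377; a difference changes by 1.2 kcal/mol in the median, a reaction energy on its own shifts by 8.9 kcal/mol: at least twice as much; the accuracy of either level is not what these counts test.

In this pair the difference changes by 0.2 kcal/mol, within the rule's 2.3 kcal/mol; and the trifluoromethyl member keeps the lower reaction energy from B3LYP/def2-SVP to B3LYP-D3(BJ)/def2-SVP.

How often such an estimate holds was counted on some computed cases of the class; for further cases it may hold less often.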